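Which end of `C#[N+][NH-]` bonds to which carbon of `C/C=C\C#N`? Anyone drawing this ring has to make that call, so start with the atoms. In `[CH:8]#[N+:5][NH-:7]` a chain of three atoms runs from the carbon C8 through N5, which carries the formal plus charge, to N7, which carries the formal minus charge and one hydrogen. In `C/[CH:2]=[CH:1]\C#N` the double bond joins C1, which bears the cyano group, to C2, which bears the methyl group. The two ends of the chain, C8 and N7, have to find the two carbons of that double bond, and there are two ways to pair them. On the cyano-bearing carbon at carbon path, C8-C1 and N7-C2 form: `[CH:8]#[N+:5][NH-:7].C/[CH:2]=[CH:1]\C#N>>C[C@@H:2]1[NH:7][N:5]=[CH:8][C@@H:1]1C#N`. On the cyano-bearing carbon at nitrogen path, C8-C2 and N7-C1 form: `[CH:8]#[N+:5][NH-:7].C/[CH:2]=[CH:1]\C#N>>C[C@H:2]1[CH:8]=[N:5][NH:7][C@H:1]1C#N`. Both products hold a ring of five atoms, and in both C1-C2 drops to a single bond and N5-C8 drops from a triple to a double bond.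

Three things stay open. Do the barriers of the two paths differ? How far has each new bond come at each transition state? Does one ring come out lower in energy than the other?

By bond order is meant the Wiberg bond order in the IAO basis, by charge the IAO charge, at B3LYP-D3(BJ)/def2-SVP. Take the cyano-bearing carbon at carbon path. How far have its two new bonds come at the transition state? The reacting atoms form a ring of five atoms there. In the calculation, C8-C1 has made 25% of its change in bond order at the transition state of the cyano-bearing carbon at carbon path, and N7-C2 has made 29% of its change in bond order. Now the other pairing, with the two carbons of the double bond trading partners. Its reacting atoms also form a ring of five atoms at the transition state. Here C8-C2 has made 31% of its change in bond order at the transition state of the cyano-bearing carbon at nitrogen path, and N7-C1 has made 19% of its change in bond order.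

What barriers do the two paths come to? Unless something else is named, an energy here is an electronic energy at ωB97M-V/def2-TZVP on geometries from B3LYP-D3(BJ)/def2-SVP in the gas phase, and a barrier is counted from the separated molecules. Set side by side, the barrier in electronic energy above the separated molecules at ωB97M-V/def2-TZVP//B3LYP-D3(BJ)/def2-SVP in the gas phase on the cyano-bearing carbon at carbon path, 6.8 kcal/mol, and that on the cyano-bearing carbon at nitrogen path, 6.3 kcal/mol, are about the same. As a gap, the barrier in electronic energy above the separated molecules at ωB97M-V/def2-TZVP//B3LYP-D3(BJ)/def2-SVP in the gas phase of the cyano-bearing carbon at nitrogen path and that of the cyano-bearing carbon at carbon path lie 0.5 kcal/mol apart, which counts as about the same. For the choice between the two paths, the cyano-bearing carbon at nitrogen path and the cyano-bearing carbon at carbon path lie too close to name a winner.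

Back at the transition states, where do they stand along the path? The transition state is early in both paths. Which of the two new bonds on the cyano-bearing carbon at carbon path has come further? N7-C2 and C8-C1 are about equally far along at the transition state of the cyano-bearing carbon at carbon path.

How much charge sits on the four atoms that make the new bonds? The two ends of the chain show C8 with a charge of -0.11 e at the transition state of the cyano-bearing carbon at carbon path and N7 with a charge of -0.35 e, and the two carbons of the double bond show C1 with a charge of -0.23 e and C2 with a charge of -0.07 e. Across on the other path, the chain ends show C8 with a charge of -0.13 e at the transition state of the cyano-bearing carbon at nitrogen path and N7 with a charge of -0.33 e, and the carbons of the double bond show C2 with a charge of -0.09 e and C1 with a charge of -0.21 e.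

Now the products. Do the two rings differ in reaction energy? The reaction energy in electronic energy between the separate, relaxed molecules of the two sides at ωB97M-V/def2-TZVP//B3LYP-D3(BJ)/def2-SVP in the gas phase on the cyano-bearing carbon at carbon path, -64.1 kcal/mol, is lower than that on the cyano-bearing carbon at nitrogen path, -62.7 kcal/mol.

What do the barriers come to with the method used for the geometries? The barrier in electronic energy above the separated molecules at B3LYP-D3(BJ)/def2-SVP in the gas phase on the cyano-bearing carbon at nitrogen path, 2.6 kcal/mol, is lower than that on the cyano-bearing carbon at carbon path, 4.0 kcal/mol.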